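In the hemiacetal `C[O:7][C@H:5](O)[CH2:1][OH:3]`, the carbon C5 bears a methoxy group through O7, a hydroxyl group and one hydrogen, and its neighbour C1 is a methylene carbon bearing the hydroxyl oxygen O3; the step connects this molecule to `C[O:7][CH2:1][CH:5](O)[OH:3]`. Two carbon-oxygen bonds form and two carbon-oxygen bonds break: this pattern the step shares with the other members of its class, steps that start from one molecule, all from two public data sets, all recomputed at one level. The class takes in which changing bonds share an atom and leaves out all else in a structure; in size the members go up to 9 non-hydrogen atoms. As drawn, the reactant holds two oxygens on C5 and one on C1. O7 is an ether oxygen between C5 and the methyl group, and O3 is the oxygen of a primary alcohol, bonded to C1 and to its own hydrogen. The four substituents on C5 are all different, methoxy, hydroxyl, hydrogen and hydroxymethyl, and the drawing gives this stereocentre a defined configuration. The four changing bonds all lie between the carbons C1 and C5 and the oxygens O3 and O7. At C5, the bond C5-O7 breaks and the bond C5-O3 forms. At C1, the bond C1-O3 breaks and the bond C1-O7 forms. At the saddle point, the reacting atoms C1, O3, C5 and O7 form a ring of four atoms. The product is a geminal diol. C5 now bears two hydroxyl groups and one hydrogen, and its stereocentre is gone; C1 bears the methoxy group through the new C1-O7 bond. Both barriers count from the minimum at the reactant end of the path, at B3LYP-D3(BJ)/def2-SVP, with geometries and harmonic frequencies of that level, as an ideal gas at 298.15 K and 1 atm; in this class one molecule passes through the saddle point. A free energy of activation holds more than the electronic barrier: the changes in zero-point energy and thermal enthalpy, and the entropy change times minus the temperature. In electronic energy the barrier is 82.7 kcal/mol, in free energy 79.1 kcal/mol: this step's correction comes to -3.6 kcal/mol. -0.1 kcal/mol is the entropy term by itself: translation and nearly all rotation of the single molecule carry through to the saddle point unchanged. -3.5 kcal/mol is the median correction over 127 of the class's steps, and -4.9 kcal/mol to -2.6 kcal/mol holds four in five of them; the step told here lies inside that range. On a further step of the class take 3.5 kcal/mol off the electronic barrier and keep a margin of 1.4 kcal/mol: that held in at least four of five counted steps. Here: 82.7 kcal/mol less 3.5 kcal/mol leaves 79.2 kcal/mol, against 79.1 kcal/mol computed: 0.1 kcal/mol apart, inside the margin.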